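How high is the barrier for this sugar ring to leave its chair? We turn to the drawing: `O1[C@@H](O)[C@@H](C[C@H]([C@@H]1CO)[S:5][C@H:3]1[C@H:2]([C@H:7]([C@@H:8]([OH:11])[C@@H:4]([CH3:9])[O:1]1)[OH:10])[OH:6])NC(=O)C`. Sulfur S5 links a ring carrying an acetylamino group to the labelled ring, which runs C3-C2-C7-C8-C4-O1 and closes back on C3. Oxygens O6, O10 and O11 are hydroxyls on C2, C7 and C8, and C9 is a methyl group on C4. The motion is a tetrahydropyran ring moving out of its chair. S5 on C3 is equatorial, O6 on C2 is axial, O10 on C7 is equatorial, O11 on C8 is axial and C9 on C4 is equatorial in the starting chair. A neural network potential named OrbMol v2 produced both energies and geometries.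

The forecaster took the contact between the axial oxygens O6 and O11, on the same face of the ring, as the main strain in the start, partly offset in the gas phase by a hydrogen bond between those hydroxyls. Leaving the chair required eclipsing, mostly along C2-C7 and C7-C8. The ring oxygen O1 eased that cost on its side, the long bonds to sulfur left S5 little hindered, and the diaxial contact relaxed early, which placed the crest below that of a plain cyclohexane. Breaking the hydroxyl chain pushed the other way, but only partly. In the twist-boat, the forecaster reasoned, O6 and O11 splayed apart, S5 gained stabilisation from a ring oxygen lone pair, and the hydroxyls rebuilt their chain, which shrank the usual penalty.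

Now we open the calculation. The zero is the starting minimum, in gas-phase electronic energy, where nothing else is named. We find a barrier of 13.6 kcal/mol in electronic energy and a barrier of 13.5 kcal/mol in free energy at 298 K, Grimme's treatment of low modes. The barrier rests on one initial conformer. The guess of 9.0 kcal/mol for the barrier in electronic energy lay 4.6 kcal/mol too low. A chair stands at the start and a twist-boat at the end. Counted from the start, the final form is 11.0 kcal/mol higher in electronic energy. The forecast of 4.0 kcal/mol for end minus start in electronic energy proved 7.0 kcal/mol too low. In free energy at 298 K the end lies at 11.3 kcal/mol against the start. The twist-boat faces a barrier of 2.6 kcal/mol in electronic energy for the way back. In the chair the ring's puckering amplitude is 0.57 Å, at the top of the barrier 0.54 Å, in the twist-boat 0.71 Å. The potential approximates ωB97M-V in def2-TZVPD. Whether this chair is the lower of the two was not computed. The inverted chair lies beyond this step and was left out.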